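Read the drawing before anything else: `c1cc(ccc1F)CN(c1ccc(cc1)NC(OCc1ccccc1)=O)C[C:1]#[CH:6].C1CCC(CC1)[N:8]=[N+:3]=[N-:5]>>c1cc(F)ccc1CN(C[c:1]1[n:8]([n:3][n:5][cH:6]1)C1CCCCC1)c1ccc(cc1)NC(=O)OCc1ccccc1`. C1 carries a methylene group, and that methylene joins it to a nitrogen bearing a fluorobenzyl group and an aryl ring with a benzyl carbamate on it. C6 carries only its hydrogen. On the other partner, N8 carries the cyclohexyl ring, N3 is the central, positively charged nitrogen, and N5 is the terminal, negatively charged one. The drawing shows a cycloaddition of an azide to a terminal alkyne that gives the 1,5-triazole. Two bonds form, C6-N5 and C1-N8, so in the product the methylene on C1 and the cyclohexyl ring on N8 stand on neighbouring ring atoms. The origin of coordinates and energies is a neural network potential named OrbMol v2. The potential was built to copy ωB97M-V/def2-TZVPD. Energies and geometries both carry a correction from a small network trained on similar steps at the potential's target DFT level.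

What has to be known next? The drawing names the bonds and leaves their geometry open. Are the two new bonds equally long at the saddle point, and if they differ, which is the shorter? C6-N5 at the saddle, 2.12 Å, is shorter than C1-N8, 2.16 Å. What are those distances in the finished ring? The calculation returns a C6-N5 separation of 1.35 Å at the path's end and C1-N8 at 1.36 Å at the end of the path.

Distance is one measure; how much bonding do the saddle-point distances amount to? Here the charges and the Wiberg bond orders are from GFN2-xTB. The saddle point shows a bond order of 0.29 for C6-N5 at the transition state and a bond order of 0.25 for C1-N8. And what of the bonds that are multiple as drawn in the reactants: how much order do they hold in that same structure? The alkyne unit has a bond order of 2.58 for C6-C1 in the transition structure, and the azide chain has a bond order of 1.48 for N8-N3 and a bond order of 2.06 for N3-N5.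

Which partner gives electrons at this saddle point? In the calculation, the substrate has given up electron density at the transition state, and the cyclohexyl azide has taken up electron density at the transition state.

How high is the barrier, and where does the step finish? For these questions, values are gas-phase electronic energy, counted from the complex of the two partners. The climb comes out as a 23.4 kcal/mol barrier. The step finishes with a -70.6 kcal/mol reaction energy from start to end of the path. A single conformer and arrangement of the partners was followed, and a lower one may exist.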